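Two things can be read off the structures as drawn. In `[CH2-:8]/[N+:5](C)=[CH:10]\[C:1](C)=[O:9]` the methylene end C8 stands on N5 and the opposite end, C10, carries an acetyl group; in `[CH2-:8]/[N+:5](C)=[CH:10]\CC` C10 carries an ethyl group in its place. Each meets the same alkyne, `[CH:3]#[C:6]C1OCCO1`, whose inner carbon C6 bears a ring acetal and whose terminal carbon C3 bears a hydrogen. The acetyl case runs as `C/[N+:5]([CH2-:8])=[CH:10]/[C:1](C)=[O:9].C1COC([C:6]#[CH:3])O1>>C[N:5]1[CH2:8][C:6](C2OCCO2)=[CH:3][C@@H:10]1[C:1](C)=[O:9]`. The bonds C10-C3 and C8-C6 form, and the ring that closes holds five atoms: N5, C8, C6, C3 and C10. The one change sits directly on C10, an atom that takes a new bond.

The forecaster reasoned that the acetal on the alkyne would pull electrons only weakly. It reasoned that the barrier would then depend on how strongly the other molecule could push electron density into the alkyne. The forecaster pictured the ethyl compound as a high-energy and strongly nucleophilic dipole. The acetyl group was thought to draw negative charge onto oxygen and to steady the complex of the two partners. That group should also lower the energy of the filled orbital that donates to the alkyne. The forecaster expected the ethyl member to have the lower barrier, and it guessed a size for the gap.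

Here the level is ωB97M-V/def2-TZVP//B3LYP-D3(BJ)/def2-SVP in the gas phase, energies are told in electronic energy and a barrier is measured from the complex of the two partners, save where something else is named. On the direction of the effect, the blind forecast that the ethyl member would have the lower barrier holds: the barrier in electronic energy above the complex of the two partners at ωB97M-V/def2-TZVP//B3LYP-D3(BJ)/def2-SVP in the gas phase for the ethyl member, 2.8 kcal/mol, is lower than that for the acetyl member, 10.1 kcal/mol. The blind forecast of 4.0 kcal/mol for the gap by which the ethyl member would lie below the other, both barriers taken in electronic energy above the complex of the two partners at ωB97M-V/def2-TZVP//B3LYP-D3(BJ)/def2-SVP in the gas phase, came out 3.3 kcal/mol too small. With that one change on C10, the barrier in electronic energy above the complex of the two partners at ωB97M-V/def2-TZVP//B3LYP-D3(BJ)/def2-SVP in the gas phase of the ethyl member lies 7.3 kcal/mol below that of the acetyl member.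

Now for the transition states, beginning at the carbon that bears the change. C10-C3 at the transition state of the acetyl member, 2.52 Å, is shorter than that bond at the transition state of the ethyl member, 2.56 Å. The methylene end is the next place to look. C8-C6 at the transition state of the acetyl member, 2.29 Å, is shorter than that bond at the transition state of the ethyl member, 2.55 Å. Within each member the two forming bonds can also be set beside each other. C8-C6 at the transition state of the acetyl member, 2.29 Å, is shorter than C10-C3, 2.52 Å. C10-C3 at the transition state of the ethyl member, 2.56 Å, and C8-C6, 2.55 Å, are about the same.

Charges are IAO charges and bond orders are Wiberg bond orders in the IAO basis, at B3LYP-D3(BJ)/def2-SVP. C10-C3 and C8-C6 are about equally far along at the transition state of the ethyl member, and the transition state is early in both members. The charges on the reacting carbons come next. At the two carbons bonded to N5, the charge on C10 at the transition state of the acetyl member, -0.19 e, is more negative than that at the transition state of the ethyl member, -0.14 e, and the charge on C8 at the transition state of the acetyl member, -0.20 e, is more positive than that at the transition state of the ethyl member, -0.33 e. At the two alkyne carbons, the charge on C3 at the transition state of the ethyl member, -0.25 e, is more negative than that at the transition state of the acetyl member, -0.22 e, and the charge on C6 at the transition state of the acetyl member, -0.11 e, and that at the transition state of the ethyl member, -0.11 e, are about the same.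

The step ends in the ring product `CC(=O)[C@H]1C=C(C2OCCO2)CN1C` and its ethyl counterpart `CC[C@H]1C=C(C2OCCO2)CN1C`. The reaction energy in electronic energy between the minima at the two ends of the path at ωB97M-V/def2-TZVP//B3LYP-D3(BJ)/def2-SVP in the gas phase for the ethyl member, -84.9 kcal/mol, is lower than that for the acetyl member, -64.9 kcal/mol.

Does the C8-C6 distance at the transition state go along with the barrier here?

In this pair the lower barrier in electronic energy above the complex of the two partners at ωB97M-V/def2-TZVP//B3LYP-D3(BJ)/def2-SVP in the gas phase goes with the longer C8-C6 distance at the transition state.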